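Before any energy, what does the drawing itself say? In `COc1ccc([N+:2]([BH3-:3])=[C:4](C)C)cc1` N2 stands between B3 and C4. B3 carries H3 among its hydrogens, C4 carries two methyl groups, and N2 also bears a 4-methoxyphenyl ring. In `CC(C)[N+:2]([BH3-:3])=[C:4](C)C` an isopropyl group stands on N2 in place of the ring. The step is `COc1ccc([N+:2]([BH3-:3])=[C:4](C)C)cc1>>COc1ccc([N:2]([BH2:3])[CH:4](C)C)cc1`, and the isopropyl member runs through the same change. H3-C4 forms, B3-H3 breaks, and C4-N2 drops to a single bond. The varied group sits on N2, next to B3 and to C4, the two atoms between which H3 moves.

What should that group do to the barrier? The forecaster mistakenly reasoned that the ring would spread the positive charge of N2 over itself and the methoxy oxygen, though N2 has a full octet and no resonance form moves its charge onto either. On that premise, the spreading should steady the reactant and leave C4 a poorer hydride acceptor. It expected part of this supposed conjugation to be lost on the way to the transition state. It reasoned from the same premise that the isopropyl group would leave C4 more electrophilic, with no such conjugation to give up. The forecaster expected the isopropyl member to have the lower barrier. It assumed that a twisted ring would conjugate only in part, and it expected a limited gap.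

Unless something else is named, an energy here is an electronic energy at ωB97M-V/def2-TZVP on geometries from B3LYP-D3(BJ)/def2-SVP in the gas phase, and a barrier is counted from the reactant at its lowest located minimum. The blind forecast that the isopropyl member would have the lower barrier holds: the barrier in electronic energy above the reactant at its lowest located minimum at ωB97M-V/def2-TZVP//B3LYP-D3(BJ)/def2-SVP in the gas phase for the 4-methoxyphenyl member, 26.1 kcal/mol, is higher than that for the isopropyl member, 24.8 kcal/mol. Next the gap itself: the barrier in electronic energy above the reactant at its lowest located minimum at ωB97M-V/def2-TZVP//B3LYP-D3(BJ)/def2-SVP in the gas phase of the 4-methoxyphenyl member lies 1.3 kcal/mol above that of the isopropyl member. The blind forecast of 2.5 kcal/mol for the gap by which the isopropyl member would lie below the other, both barriers taken in electronic energy above the reactant at its lowest located minimum at ωB97M-V/def2-TZVP//B3LYP-D3(BJ)/def2-SVP in the gas phase, came out 1.2 kcal/mol too large, which counts as a hit.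

What has to be known next is what stands at each transition state. The group on N2 is a neighbour of C4. The bond to ask about next is H3-C4. How long is it at the saddle point? The optimised structures have H3-C4 at 1.93 Å at the transition state of the 4-methoxyphenyl member and H3-C4 at 1.96 Å at the transition state of the isopropyl member.

What of B3-H3, and how far has each bond come? The bond orders are of Wiberg's kind, in the IAO basis, at B3LYP-D3(BJ)/def2-SVP. The two members are about the same in the B3-H3 distance, the share of its change in bond order that H3-C4 has made and the share of its change in bond order that B3-H3 has made, all at the transition state. Placed on the path as a whole, the transition state is early in both members.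

Where does the step end? The reaction energy in electronic energy between the separate, relaxed molecules of the two sides at ωB97M-V/def2-TZVP//B3LYP-D3(BJ)/def2-SVP in the gas phase for the isopropyl member, -23.7 kcal/mol, and that for the 4-methoxyphenyl member, -24.3 kcal/mol, are about the same.

And with the functional used for the geometries, what do the two barriers come to? The barrier in electronic energy above the reactant at its lowest located minimum at B3LYP-D3(BJ)/def2-SVP in the gas phase for the isopropyl member, 27.0 kcal/mol, and that for the 4-methoxyphenyl member, 26.4 kcal/mol, are about the same.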